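Exam question: for the step `C[C@:9]12C[C@H](C(N)=O)[C@H:1]([N:3]=[N:8]1)[N:6]=[N:5]2>>C[C:9]1=[N:8][N:3]=[CH:1][C@@H](C(N)=O)C1.[N:6]#[N:5]`, which bonds change, what becomes of the skeleton, and how high is the barrier?

C9-N5 and N6-C1 have to break, and no bond has to be made between atoms that are not already joined. The reactant is a bicycle with two bridgehead carbons, C1 and C9, linked by three bridges of two atoms each. One bridge is N3-N8, drawn as a double bond. The second bridge is N5-N6, also drawn as a double bond, with N5 bonded to C9 and N6 bonded to C1. The third bridge is all carbon: a methylene group bonded to C9 and a ring carbon bonded to C1 that bears the primary amide group. C9 also carries a methyl group, and C1 carries a hydrogen.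

When C9-N5 and N6-C1 break, the N5-N6 bridge leaves as a molecule of nitrogen, and N5-N6 rises to a triple bond. C9 and C1 are then each short of a bond, and N3-N8 supplies the electrons: C9-N8 rises to a double bond, C1-N3 rises to a double bond, and N3-N8 drops to a single bond. Counted in electron pairs, the two single bonds that break and the pi bond of N3-N8 give three new pi bonds, one each at C9-N8, C1-N3 and N5-N6. The products are `C[C:9]1=[N:8][N:3]=[CH:1][C@@H](C(N)=O)C1` and `N#N`. What stays behind is a six-membered ring of C9, N8, N3, C1, the amide-bearing carbon and the methylene carbon, with the methyl group still on C9 and the hydrogen still on C1.

The remaining question is the height of the barrier. Energies are electronic, at B3LYP-D3(BJ)/def2-SVP; the barrier is counted from the minimum at the reactant end of the path; each number in a solvent rests on single points at the gas-phase geometries and is set against the gas phase; 0.5 kcal/mol or less counts as about the same. For the loss of nitrogen from the bicycle the calculation finds a barrier of 9.4 kcal/mol in the gas phase. In acetonitrile the conductor-like model raises the barrier by 0.2 kcal/mol and SMD raises it by 0.7 kcal/mol: the first counts as about the same as in the gas phase. In toluene the conductor-like model raises the barrier by 0.2 kcal/mol and SMD raises it by 0.4 kcal/mol: both count as about the same as in the gas phase. In the conductor-like model the barrier comes out about the same in acetonitrile and in toluene: 0.0 kcal/mol apart. By charge is meant the IAO charge. The labelled atoms are the carbons C1 and C9 and the nitrogens N3, N5, N6 and N8 as drawn, and the bonds that change at them are C9-N5 and N6-C1, which break, C9-N8 and C1-N3, which rise to double bonds, N3-N8, which drops to a single bond, and N5-N6, which rises to a triple bond. At the transition state the labelled atoms bear about as much charge, signs aside, as at the reactant end of the path. Take 100 steps computed alike whose labelled atoms bear about as much charge, signs aside, at the transition state: acetonitrile in the conductor-like model lowers the barrier in 51 of them, leaves it about the same in 33 and raises it in 16; this step is among the 33 with about the same barrier; in SMD acetonitrile raises this step's barrier.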